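In the ring of the reaction `COc1ccc([C:5]2=[C:7](C)[CH2:6]S[CH2:1]2)cc1>>COc1ccc(-[c:5]2[c:7](C)[cH:6]s[cH:1]2)cc1.[H][H]`, sulfur stands between two methylene carbons, C1 and C6. C1 is bonded to C5, which carries the para-methoxyphenyl group. C6 is bonded to C7, which carries the methyl group. C5 and C7 share the one double bond drawn in the ring, a ring of five atoms. H1 sits on C1 and H6 on C6, and on the product side these two hydrogens make up the dihydrogen molecule, while the ring has become a thiophene. Two bonds therefore break, C1-H1 and H6-C6, and one forms, H6-H1. In the drawn product, C5-C1 and C6-C7 gain double-bond character and C7-C5 drops to a single bond. As drawn, from left to right, this step is a loss of dihydrogen from a five-membered ring (a 1,4-elimination across the ring).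

The saddle point and the minima on both sides were optimised at B3LYP-D3(BJ)/def2-SVP, and every other level named here is a single point on those structures. Two questions are open. How high is the barrier of this step, and how far does the number differ from level to level? Energies are given in electronic energy at B3LYP-D3(BJ)/def2-SVP in the gas phase and a barrier is counted from the reactant at its lowest located minimum, unless something else is named.

At the level of the optimisation, the step has a barrier of 59.6 kcal/mol at B3LYP-D3(BJ)/def2-SVP in the gas phase, in electronic energy, above the reactant at its lowest located minimum. The first single point on the same structures brings a barrier of 65.5 kcal/mol at M06-2X/6-311+G(d,p)//B3LYP-D3(BJ)/def2-SVP in the gas phase, in electronic energy, above the reactant at its lowest located minimum. A second one, with another functional and another basis set, brings a barrier of 59.0 kcal/mol at PBE0-D3(BJ)/def2-TZVP//B3LYP-D3(BJ)/def2-SVP in the gas phase, in electronic energy, above the reactant at its lowest located minimum. The remaining two single points share one functional and use two basis sets. The first of this pair has a barrier of 66.2 kcal/mol at ωB97X-D/6-311+G(d,p)//B3LYP-D3(BJ)/def2-SVP in the gas phase, in electronic energy, above the reactant at its lowest located minimum. The second has a barrier of 64.8 kcal/mol at ωB97X-D/def2-TZVP//B3LYP-D3(BJ)/def2-SVP in the gas phase, in electronic energy, above the reactant at its lowest located minimum.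

What separates the two ends of the step, the ring on one side and the thiophene with dihydrogen on the other? The level of the optimisation assigns a reaction energy of 16.4 kcal/mol at B3LYP-D3(BJ)/def2-SVP in the gas phase, in electronic energy, between the separate, relaxed molecules of the two sides. In the same sequence of single points, the first entry is a reaction energy of 18.1 kcal/mol at M06-2X/6-311+G(d,p)//B3LYP-D3(BJ)/def2-SVP in the gas phase, in electronic energy, between the separate, relaxed molecules of the two sides. The second entry is a reaction energy of 17.3 kcal/mol at PBE0-D3(BJ)/def2-TZVP//B3LYP-D3(BJ)/def2-SVP in the gas phase, in electronic energy, between the separate, relaxed molecules of the two sides. The pair with the shared functional has a reaction energy of 20.2 kcal/mol at ωB97X-D/6-311+G(d,p)//B3LYP-D3(BJ)/def2-SVP in the gas phase, in electronic energy, between the separate, relaxed molecules of the two sides, and then a reaction energy of 17.3 kcal/mol at ωB97X-D/def2-TZVP//B3LYP-D3(BJ)/def2-SVP in the gas phase, in electronic energy, between the separate, relaxed molecules of the two sides.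

How large is each shift of the barrier against the level of the optimisation? For the first single point, from B3LYP-D3(BJ)/def2-SVP to M06-2X/6-311+G(d,p)//B3LYP-D3(BJ)/def2-SVP the barrier, counted from the reactant at its lowest located minimum, rises by 5.9 kcal/mol; both barriers are in electronic energy in the gas phase. For the second, from B3LYP-D3(BJ)/def2-SVP to PBE0-D3(BJ)/def2-TZVP//B3LYP-D3(BJ)/def2-SVP the barrier, counted from the reactant at its lowest located minimum, moves by 0.6 kcal/mol: the two values count as about the same; both barriers are in electronic energy in the gas phase. For the third, from B3LYP-D3(BJ)/def2-SVP to ωB97X-D/6-311+G(d,p)//B3LYP-D3(BJ)/def2-SVP the barrier, counted from the reactant at its lowest located minimum, rises by 6.6 kcal/mol; both barriers are in electronic energy in the gas phase. For the fourth, from B3LYP-D3(BJ)/def2-SVP to ωB97X-D/def2-TZVP//B3LYP-D3(BJ)/def2-SVP the barrier, counted from the reactant at its lowest located minimum, rises by 5.2 kcal/mol; both barriers are in electronic energy in the gas phase.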